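The first thought on seeing the structures goes to a chain of three atoms and a double bond across from it: `C/[CH:1]=[S+:5]/[O-:8].CC(=O)O[C:4]1=[CH:2]CCCC1>>CC(=O)O[C@@:4]12CCCC[C@@H:2]1[O:8][S:5][C@@H:1]2C`. The chain runs C1, S5, O8, and the double bond joins C4 and C2. The step drawn here, read from left to right, is a 1,3-dipolar cycloaddition of a sulfine (a thiocarbonyl oxide) to an alkene. The ring that holds the reacting double bond sits under the dipole's middle atom, and the group on that ring's reacting carbon points away from that atom. Of the two molecules, partner A is `C/[CH:1]=[S+:5]/[O-:8]`, which bears C1, S5 and O8, and partner B is `CC(=O)O[C:4]1=[CH:2]CCCC1`, which bears C2 and C4.

As drawn, C1 carries a methyl group and a hydrogen and is double-bonded to S5, which bears a formal positive charge, while O8 bears a formal negative charge. C4 carries the oxygen of the ester group, C2 carries a hydrogen, and both belong to the six-membered ring. Two bonds form, C1-C4 and O8-C2, and C1-S5 and C4-C2 each drop to a single bond. The product has a five-membered ring holding sulfur and oxygen, fused to the six-membered ring.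

The forecaster reasoned that the ester oxygen would push electron density toward C2. It reasoned that C4 would be the carbon to carry positive charge if the double bond polarized. It judged C1 to be the electron-poor end of partner A and O8 the electron-rich end. The forecaster concluded that pairing C1 with C4 and O8 with C2 would match like with like. It expected orbital overlap rather than charge transfer to carry the bond formation. The forecaster also reasoned that C4 would end up fully substituted, and it thought that the lost conjugation with the ester group would add to the cost. The forecaster therefore expected a barrier above that of a cycloaddition with favourably matched polarity.

The geometry came next in the forecast. The forecaster reasoned that a carbon-oxygen bond would be intrinsically short and that the oxygen end would be the more flexible terminus. It expected O8-C2 to be the shorter distance at the transition state and C1-C4 the longer one. The forecaster pictured both new bonds partly formed and both pi systems partly disrupted. It concluded that the transition state would sit centrally on the path.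

The energies come first in the calculation. Unless something else is named, an energy here is a free energy (low modes after Grimme, 1 atm) at ωB97M-V/def2-TZVP on geometries from B3LYP-D3(BJ)/def2-SVP in the gas phase, and a barrier is counted from the complex of the two partners. Both partners distort on the way to the saddle point, and the electronic distortion energy of partner B at B3LYP-D3(BJ)/def2-SVP in the gas phase, 15.2 kcal/mol, is larger than that of partner A, 12.8 kcal/mol. With the saddle point and the minima on both sides kept as optimised at B3LYP-D3(BJ)/def2-SVP, the barrier in free energy (low modes after Grimme, 1 atm) above the complex of the two partners in the gas phase comes to 23.2 kcal/mol at B3LYP-D3(BJ)/def2-SVP, 27.4 kcal/mol at B3LYP/6-31G(d), 31.2 kcal/mol at M06-2X/def2-TZVP, 28.4 kcal/mol at ωB97X-D/6-311+G(d,p) and 30.8 kcal/mol at ωB97M-V/def2-TZVP. The blind forecast of 29.0 kcal/mol for the barrier in free energy (low modes after Grimme, 1 atm) above the complex of the two partners at ωB97M-V/def2-TZVP//B3LYP-D3(BJ)/def2-SVP in the gas phase was 1.8 kcal/mol too low, which counts as a hit. Beyond the saddle point the path ends at the product, with a reaction energy of -18.1 kcal/mol in free energy (low modes after Grimme, 1 atm) between the minima at the two ends of the path at ωB97M-V/def2-TZVP//B3LYP-D3(BJ)/def2-SVP in the gas phase.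

The saddle point itself is the next thing to examine. For the new carbon-carbon bond, the product side has a C1-C4 distance of 1.56 Å at the product end of the path, and the optimised saddle point has a C1-C4 distance of 2.23 Å at the transition state. The forecast of 2.35 Å for C1-C4 was 0.12 Å too long, which counts as a hit. The new carbon-oxygen bond comes out with an O8-C2 distance of 1.44 Å at the product end of the path, and its contact at the saddle point is an O8-C2 distance of 2.20 Å at the transition state. The forecast of 2.05 Å for O8-C2 was 0.15 Å too short, which counts as a hit.

Electron counts complete the description of this structure. The charges are IAO charges and the bond orders are of Wiberg's kind, in the IAO basis, at B3LYP-D3(BJ)/def2-SVP. Between the molecules, partner A has taken up 0.10 e of charge at the transition state, and partner B has given up 0.10 e of charge at the transition state. In the old skeleton the saddle point shows C1-S5 with a bond order of 1.32 at the transition state, C4-C2 with a bond order of 1.46 and S5-O8 with a bond order of 1.14. Along the path the bonds change in one stage. C1-C4 has covered 37% of the way to its product bond order at the transition state, and O8-C2 has covered 31% of the way to its product bond order. On average the two forming bonds stand at 34% of their change in bond order. As for the position of the saddle point on the path, the blind forecast that the transition state would be central does not hold: the saddle point is early.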